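I read the drawing before anything else: `C[CH:1]=[N+:4]=[N-:3].c1ccc(CC[C:8]#[CH:9])cc1>>C[C@@H:1]1[N:4]=[N:3][CH:9]=[C:8]1CCc1ccccc1`. C1 carries a methyl group and one hydrogen, and it is bonded to N4. N3 is the end atom of that chain. In the alkyne, C9 carries a hydrogen. C8 carries two methylene groups, and the second of them ends in a phenyl ring. Two bonds form, C1-C8 and N3-C9. C8-C9 is drawn triple on the left and double on the right, and C1-N4 goes from double to single. The product ring has five atoms. The step drawn here, read from left to right, is a 1,3-dipolar cycloaddition of a diazo compound to an alkyne.

Now my questions. How high is the barrier? Which of its numbers do I quote? How far does it move with the kind of energy, and how far with the starting point of the count?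

I fix my terms now. Energies are given in electronic energy at ωB97M-V/def2-TZVP//B3LYP-D3(BJ)/def2-SVP in the gas phase and a barrier is counted from the separated molecules, unless something else is named. The calculation gives a 15.2 kcal/mol barrier above the separated molecules, in electronic energy at ωB97M-V/def2-TZVP//B3LYP-D3(BJ)/def2-SVP in the gas phase. That is my bare electronic number. Next I take zero-point energy, and I get a 16.3 kcal/mol barrier above the separated molecules, in electronic energy with zero-point energy at ωB97M-V/def2-TZVP//B3LYP-D3(BJ)/def2-SVP in the gas phase. Enthalpy comes next, with a 15.8 kcal/mol barrier above the separated molecules, in enthalpy at ωB97M-V/def2-TZVP//B3LYP-D3(BJ)/def2-SVP in the gas phase. I step on to free energy and write down a 28.5 kcal/mol barrier above the separated molecules, in free energy (harmonic, 1 atm) at ωB97M-V/def2-TZVP//B3LYP-D3(BJ)/def2-SVP in the gas phase. Then I treat the low modes, and the step shows a 29.3 kcal/mol barrier above the separated molecules, in free energy (low modes after Grimme, 1 atm) at ωB97M-V/def2-TZVP//B3LYP-D3(BJ)/def2-SVP in the gas phase.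

One term remains. The standard state of a free energy in a dissolved system is the reference concentration at which every species is counted. With that change, the harmonic treatment gives a 26.6 kcal/mol barrier above the separated molecules, in free energy (harmonic, 1 M) at ωB97M-V/def2-TZVP//B3LYP-D3(BJ)/def2-SVP in the gas phase. The treatment after Grimme gives a 27.4 kcal/mol barrier above the separated molecules, in free energy (low modes after Grimme, 1 M) at ωB97M-V/def2-TZVP//B3LYP-D3(BJ)/def2-SVP in the gas phase.

Now the zero. So far I have counted from the separated molecules. The two partners also form a complex, and I count from there next. From that minimum I find an 18.3 kcal/mol barrier above the complex of the two partners, in electronic energy at ωB97M-V/def2-TZVP//B3LYP-D3(BJ)/def2-SVP in the gas phase. The free energy with treated low modes stands at a 20.8 kcal/mol barrier above the complex of the two partners, in free energy (low modes after Grimme, 1 atm) at ωB97M-V/def2-TZVP//B3LYP-D3(BJ)/def2-SVP in the gas phase. I check the gap between the two zeros: counted from the complex of the two partners the barrier in electronic energy at B3LYP-D3(BJ)/def2-SVP in the gas phase is 3.8 kcal/mol higher than counted from the separated molecules. One caution: in a basis of this size each partner borrows the other's basis functions once the two are close, which lowers the complex and the transition state by a few kcal/mol against the separated molecules (basis-set superposition).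

I turn to where the step leads, the closed ring `C[C@@H]1N=NC=C1CCc1ccccc1`. The step shows a -55.5 kcal/mol reaction energy between the minima at the two ends of the path, in electronic energy at ωB97M-V/def2-TZVP//B3LYP-D3(BJ)/def2-SVP in the gas phase. It also shows a -51.9 kcal/mol reaction energy between the minima at the two ends of the path, in electronic energy at B3LYP-D3(BJ)/def2-SVP in the gas phase.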